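The left-hand molecule, `C[C:1]#[N+:4][CH-:2][C:7](Cc1ccccc1)=[CH2:6]`, carries a methyl group on C1 and a benzyl group on C7, and the right-hand molecule is `C[C:1]1=[N:4][CH:2]=[C:7](Cc2ccccc2)[CH2:6]1`. As drawn, from left to right, this step is a 1,5-electrocyclisation of a C-vinyl nitrile ylide. In the open chain, the nitrogen N4 stands between two carbons and bears the formal positive charge. On one side, C1 is joined to N4 by a triple bond. On the other side lies C2, which has one hydrogen and bears the formal negative charge. C2 is attached to C7, and C7 is doubly bonded to C6, a methylene end with two hydrogens. The benzyl group on C7 is a second methylene carrying a phenyl ring, and it lies outside the chain that reacts. One new bond forms, C1-C6, joining the two ends of the chain into a five-membered ring of four carbons and one nitrogen. No bond breaks. C1-N4 is drawn as a double bond on the product side. C7-C6 drops to a single bond, and C2-C7 rises to a double bond. The product carries no formal charges. On the product side, C1 is bonded to its methyl group, N4 and C6, while C7 is bonded to its benzyl group, C2 and C6. All energies are electronic energies in the gas phase; by reaction energy is meant the difference between the reactant and the product, each at its lowest located minimum; both levels are run on one set of geometries, from B3LYP-D3(BJ)/def2-SVP. From B3LYP-D3(BJ)/def2-SVP to ωB97M-V/def2-TZVP this step's reaction energy goes from -41.0 kcal/mol to -50.3 kcal/mol: a shift of -9.3 kcal/mol. Among the 99 steps counted for this class, the shift has a median of -8.9 kcal/mol, eight of ten from -9.8 kcal/mol to -7.5 kcal/mol; this step is among those counted and lies inside that span. With a further step of this class in hand, the class's rule gives that step's reaction energy at ωB97M-V/def2-TZVP as the one at B3LYP-D3(BJ)/def2-SVP less 8.9 kcal/mol, give or take 1.4 kcal/mol, as far as that span reaches from the median; it is the shift's spread that the margin measures: how near either level comes to the true value is another matter. Worked on this step, -41.0 kcal/mol less 8.9 kcal/mol makes -49.9 kcal/mol, where ωB97M-V/def2-TZVP gives -50.3 kcal/mol, 0.4 kcal/mol away, inside the margin.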